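Both paths begin with the same two molecules, the azide `Fc1c(F)c(F)c([N:2]=[N+:1]=[N-:9])c(F)c1F` and the alkene `C[C:8](C)=[CH:3][N+](=O)[O-]`. In the azide, N2 carries the ring with five fluorines, N1 stands in the middle of the nitrogen chain with a formal positive charge, and N9 is the terminal atom with a formal negative charge. In the alkene, C3 carries the nitro group and one hydrogen, while C8 carries two methyl groups. Both paths add the ends of the nitrogen chain across the double bond C3-C8, and both give a five-membered ring made of N2, N1, N9, C3 and C8. In each product, C3-C8 drops to a single bond and N2-N1 drops to a single bond, with a double bond left between N1 and N9.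

The fork lies in which nitrogen meets which carbon. One path is drawn as `Fc1c(F)c(F)c([N:2]=[N+:1]=[N-:9])c(F)c1F.C[C:8](C)=[CH:3][N+](=O)[O-]>>C[C:8]1(C)[N:2](c2c(F)c(F)c(F)c(F)c2F)[N:1]=[N:9][C@H:3]1[N+](=O)[O-]`. Here N2-C8 forms and N9-C3 forms, placing the nitro-bearing carbon at the terminal nitrogen. The other path is drawn as `Fc1c(F)c(F)c([N:2]=[N+:1]=[N-:9])c(F)c1F.C[C:8](C)=[CH:3][N+](=O)[O-]>>C[C:8]1(C)[N:9]=[N:1][N:2](c2c(F)c(F)c(F)c(F)c2F)[C@H:3]1[N+](=O)[O-]`. Here N2-C3 forms and N9-C8 forms, placing the nitro-bearing carbon at the substituted nitrogen. Three questions are open. How far has each new bond come at each transition state, how high is each barrier, and what separates the two saddle points?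

Throughout, the bond orders are of Wiberg's kind, in the IAO basis, at B3LYP-D3(BJ)/def2-SVP. How far have N2-C8 and N9-C3 come on the terminal-nitrogen path? The optimised structure has N2-C8 at 2.13 Å and N9-C3 at 2.10 Å at the transition state of the nitro-bearing carbon at terminal nitrogen path. In bond order, N2-C8 has covered 36% of the way to its product bond order, and N9-C3 has covered 37% of the way to its product bond order.

The same question goes to the substituted-nitrogen path, with N2-C3 and N9-C8 as the bonds in question. The computed saddle point there has N2-C3 at 2.14 Å and N9-C8 at 2.00 Å at the transition state of the nitro-bearing carbon at substituted nitrogen path. N2-C3 has covered 31% of the way to its product bond order, and N9-C8 has covered 46% of the way to its product bond order.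

With both geometries in hand, how high does each saddle point stand above the two starting molecules? On the energies, unless something else is named, barriers are counted from the separated molecules and given in electronic energy, in the gas phase, at ωB97M-V/def2-TZVP//B3LYP-D3(BJ)/def2-SVP. Set side by side, going from the nitro-bearing carbon at substituted nitrogen path to the nitro-bearing carbon at terminal nitrogen path lowers the barrier in electronic energy above the separated molecules at ωB97M-V/def2-TZVP//B3LYP-D3(BJ)/def2-SVP in the gas phase by 1.6 kcal/mol, from 18.4 kcal/mol to 16.8 kcal/mol. On that gap, the nitro-bearing carbon at terminal nitrogen path is favoured over the nitro-bearing carbon at substituted nitrogen path, of the paths computed.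

What sets the two transition states apart? A place to begin is where each saddle point lies on its path. The transition state is early in both paths. Are the two new bonds of each path matched in length? On the terminal-nitrogen path, N2-C8 at the transition state of the nitro-bearing carbon at terminal nitrogen path, 2.13 Å, and N9-C3, 2.10 Å, are about the same, and N9-C3 and N2-C8 are about equally far along at the transition state of the nitro-bearing carbon at terminal nitrogen path. On the substituted-nitrogen path, N2-C3 at the transition state of the nitro-bearing carbon at substituted nitrogen path, 2.14 Å, is longer than N9-C8, 2.00 Å.

The two paths also end in different rings, `CC1(C)[C@H]([N+](=O)[O-])N=NN1c1c(F)c(F)c(F)c(F)c1F` and `CC1(C)N=NN(c2c(F)c(F)c(F)c(F)c2F)[C@H]1[N+](=O)[O-]`. How do these two products stand against the starting molecules? The reaction energy in electronic energy between the separate, relaxed molecules of the two sides at ωB97M-V/def2-TZVP//B3LYP-D3(BJ)/def2-SVP in the gas phase on the nitro-bearing carbon at terminal nitrogen path, -28.3 kcal/mol, is higher than that on the nitro-bearing carbon at substituted nitrogen path, -33.7 kcal/mol.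

How do the two barriers stand at the level used for the geometries? The barrier in electronic energy above the separated molecules at B3LYP-D3(BJ)/def2-SVP in the gas phase on the nitro-bearing carbon at substituted nitrogen path, 12.2 kcal/mol, and that on the nitro-bearing carbon at terminal nitrogen path, 11.6 kcal/mol, are about the same.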